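Two bonds have to be made in `CC(C)(C)[CH:7]=[C:2]=O.CC(Cl)=[C:9]=[O:3]>>C/C(Cl)=[C:9]1/[C@H:7](C(C)(C)C)[C:2](=O)[O:3]1`: C7-C9 forms and C2-O3 forms. No bond is broken as drawn and no atom leaves; C7-C2 drops to a single bond, and C9-O3 drops to a single bond. One partner, `CC(C)(C)[CH:7]=[C:2]=O`, is a ketene with a tert-butyl group and a hydrogen on C7; its central carbon C2 carries two double bonds, one to C7 and one to an unlabelled oxygen. The other partner, `CC(Cl)=[C:9]=[O:3]`, is a ketene with a chlorine and a methyl group on its terminal carbon; its central carbon C9 carries one double bond to that terminal carbon and one to O3. So the carbon-carbon double bond of one ketene adds across the carbon-oxygen double bond of the other. The labels fix the pairing: C7, the substituted end of one ketene, bonds to C9, the central carbon of the other, and O3 bonds to C2. Counting neighbours, C2 and C9 each pass from two to three, C7 from three to four, and O3 from one to two. The product `C/C(Cl)=[C:9]1\[O:3][C:2](=O)[C@H:7]1C(C)(C)C` is a lactone with a four-membered ring of C7, C2, O3 and C9. C2 remains a carbonyl carbon, still doubly bonded to the unlabelled oxygen, and O3 is the ring oxygen between C2 and C9. C9 retains its double bond to the carbon bearing chlorine and methyl, and that double bond now stands outside the ring. C7 still bears the tert-butyl group and its hydrogen, and the product is drawn with a defined configuration at this stereocentre. What does it cost to bring C7 to C9 and O3 to C2? Energies are electronic, at B3LYP-D3(BJ)/def2-SVP; the barrier is counted from the complex of the two partners; each number in a solvent rests on single points at the gas-phase geometries and is set against the gas phase; 0.5 kcal/mol or less counts as about the same. For this step the calculation finds a barrier of 21.2 kcal/mol in the gas phase. In acetonitrile the conductor-like model lowers the barrier by 4.4 kcal/mol and SMD lowers it by 4.3 kcal/mol. In toluene the conductor-like model lowers the barrier by 2.3 kcal/mol and SMD lowers it by 1.9 kcal/mol. Acetonitrile leaves the barrier 2.1 kcal/mol below where toluene leaves it, both in the conductor-like model. Charges are IAO charges. As drawn, the labelled atoms are C7 and C2 of the tert-butyl ketene and C9 and O3 of the chlorinated ketene; at them C7-C9 and C2-O3 form, and C7-C2 and C9-O3 drop to single bonds. Signs aside, the labelled atoms bear 0.11 e more charge at the transition state than at the reactant end of the path. Take 100 steps computed alike whose labelled atoms bear over 0.10 e more charge, signs aside, at the transition state: acetonitrile in the conductor-like model lowers the barrier in 64 of them, leaves it about the same in 20 and raises it in 16; this step is among the 64 with the lower barrier; in SMD acetonitrile lowers this step's barrier.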